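In `C=[C:5](O)[C:8](=C)/[C:7](O)=[N:1]/N>>C=[C:5](O)[N:1](N)[C:7](O)=[C:8]=C` the bond to be made is C5-N1 and the bond to be broken is C5-C8. In this step, as in every member of its class, a carbon-nitrogen bond forms, a carbon-carbon bond breaks, a carbon-carbon single bond becomes a double bond and a carbon-nitrogen double bond becomes a single bond; the members are steps that start from one molecule, all from a public data set and recomputed here. For the class it counts which bonds change and which of them share an atom, nothing else in the molecule; no member has more than 10 non-hydrogen atoms. The reactant is an open chain built around C8, which has three carbon neighbours: C5, C7 and a methylene end joined to it by a double bond. C5 is an enol carbon, bearing a hydroxyl group and a double bond to a methylene end of its own. C7 bears the second hydroxyl group and is double-bonded to N1, and N1 carries an amino group. The four reacting atoms lie in one connected run, C5, C8, C7 and N1, with C5 and N1 at its two ends, and at the saddle point they form a ring of four atoms. C5-N1 forms between those two ends. In the same step C5-C8 breaks, C7-N1 drops to a single bond and C7-C8 rises to a double bond. In the product N1 bears three groups: the enol carbon C5, the hydroxyl-bearing C7 and the amino group. C8 now has two neighbours, C7 and its methylene end, each joined by a double bond, and these three carbons form an allene. One level throughout, B3LYP-D3(BJ)/def2-SVP, gas phase, geometries and harmonic frequencies included; in this class one molecule passes through the saddle point; each barrier is taken from the minimum at the reactant end of the path. Vibrations keep half a quantum each even at absolute zero: the zero-point energy; its change on the way to the saddle point goes into the barrier. With zero-point energy the barrier of this step reads 77.5 kcal/mol, in electronic energy 80.5 kcal/mol: they differ by the correction, -3.0 kcal/mol. -2.1 kcal/mol is the median correction over 281 of the class's steps, and -3.2 kcal/mol to -1.4 kcal/mol holds four in five of them; the step told here lies inside that range. A margin of 1.1 kcal/mol around the electronic barrier less 2.1 kcal/mol took in at least four in five of these steps: keep it for a further step. The rule's answer for this step is 78.4 kcal/mol, the calculated barrier 77.5 kcal/mol; they part by 0.9 kcal/mol: inside the margin.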